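Read the drawing for what stands on the reacting atoms: `COc1cccc([C:6]#[N+:4][CH-:3][C:2](C(F)(F)F)=[O:5])c1>>COc1cccc(-[c:6]2[n:4][cH:3][c:2](C(F)(F)F)[o:5]2)c1`. On the left, C6 carries a phenyl ring with a methoxy group and is triply bonded to N4, which bears a formal plus charge. C3 stands between N4 and C2, with one hydrogen and a formal minus charge. C2 carries the trifluoromethyl group and is double-bonded to O5. The drawing adds one new bond, C6-O5. C2-O5 drops to a single bond, C6-N4 drops to a double bond, and C3-C2 gains double-bond character. The ring in the product has five atoms.

The step drawn here, read from left to right, is a ring closure of a C-acyl nitrile ylide to an oxazole.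

What has to be known before anyone quotes a barrier for this closure? Which kind of energy is meant, counted from where, by which method and in which medium? And how far does the number move when one of these choices changes?

A convention comes at the start: energies are given in electronic energy at ωB97M-V/def2-TZVP//B3LYP-D3(BJ)/def2-SVP in the gas phase and a barrier is counted from the reactant at its lowest located minimum, unless something else is named. On that footing, the calculation places the saddle point at a 0.8 kcal/mol barrier above the reactant at its lowest located minimum, in electronic energy at ωB97M-V/def2-TZVP//B3LYP-D3(BJ)/def2-SVP in the gas phase.

What do the nuclear vibrations contribute? With their ground-state energy included, the closure faces a 0.7 kcal/mol barrier above the reactant at its lowest located minimum, in electronic energy with zero-point energy at ωB97M-V/def2-TZVP//B3LYP-D3(BJ)/def2-SVP in the gas phase. The next kind of energy is enthalpy, and there the step has a 0.1 kcal/mol barrier above the reactant at its lowest located minimum, in enthalpy at ωB97M-V/def2-TZVP//B3LYP-D3(BJ)/def2-SVP in the gas phase. What does free energy make of it? The saddle point stands at a 1.9 kcal/mol barrier above the reactant at its lowest located minimum, in free energy (harmonic, 1 atm) at ωB97M-V/def2-TZVP//B3LYP-D3(BJ)/def2-SVP in the gas phase. The low modes can be handled in a second way, and the closure then has a 1.5 kcal/mol barrier above the reactant at its lowest located minimum, in free energy (low modes after Grimme, 1 atm) at ωB97M-V/def2-TZVP//B3LYP-D3(BJ)/def2-SVP in the gas phase.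

A further choice remains. The standard state of a free energy for dissolved species is the fixed reference concentration at which each species is taken to stand. On that reference, the calculation yields a 1.9 kcal/mol barrier above the reactant at its lowest located minimum, in free energy (harmonic, 1 M) at ωB97M-V/def2-TZVP//B3LYP-D3(BJ)/def2-SVP in the gas phase. Its companion is a 1.5 kcal/mol barrier above the reactant at its lowest located minimum, in free energy (low modes after Grimme, 1 M) at ωB97M-V/def2-TZVP//B3LYP-D3(BJ)/def2-SVP in the gas phase.

Does the electronic barrier depend on the method applied to fixed structures? Keeping the structures of the saddle point and of the minima on both sides as B3LYP-D3(BJ)/def2-SVP gave them, the barrier in electronic energy above the reactant at its lowest located minimum in the gas phase is 1.4 kcal/mol at B3LYP-D3(BJ)/def2-SVP, 0.6 kcal/mol at B3LYP-D3(BJ)/6-31G(d), 1.8 kcal/mol at M06-2X/6-31G(d), 2.6 kcal/mol at M06-2X/def2-TZVP and 0.8 kcal/mol at ωB97M-V/def2-TZVP. Each comparison can also be taken singly. In the case of the smaller basis, set against B3LYP-D3(BJ)/def2-SVP, B3LYP-D3(BJ)/6-31G(d)//B3LYP-D3(BJ)/def2-SVP moves the barrier, counted from the reactant at its lowest located minimum, by 0.8 kcal/mol: the two values count as about the same; both barriers are in electronic energy in the gas phase. Turning to the other functional, set against B3LYP-D3(BJ)/def2-SVP, M06-2X/6-31G(d)//B3LYP-D3(BJ)/def2-SVP moves the barrier, counted from the reactant at its lowest located minimum, by 0.4 kcal/mol: the two values count as about the same; both barriers are in electronic energy in the gas phase. With its larger basis, set against B3LYP-D3(BJ)/def2-SVP, M06-2X/def2-TZVP//B3LYP-D3(BJ)/def2-SVP raises the barrier, counted from the reactant at its lowest located minimum, by 1.2 kcal/mol; both barriers are in electronic energy in the gas phase.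

Last comes the surrounding medium: what does a continuum do to the barrier? Going from the gas phase to a conductor-like polarizable continuum model of acetonitrile at B3LYP-D3(BJ)/def2-SVP, in electronic energy, raises the barrier, counted from the reactant at its lowest located minimum, by 1.6 kcal/mol. With the second model of that solvent, going from the gas phase to the SMD (solvation model based on density) continuum model of acetonitrile at B3LYP-D3(BJ)/def2-SVP, in electronic energy, raises the barrier, counted from the reactant at its lowest located minimum, by 1.7 kcal/mol. In the other solvent, going from the gas phase to a conductor-like polarizable continuum model of toluene at B3LYP-D3(BJ)/def2-SVP, in electronic energy, moves the barrier, counted from the reactant at its lowest located minimum, by 0.9 kcal/mol: the two values count as about the same. Its second model has this result: going from the gas phase to the SMD (solvation model based on density) continuum model of toluene at B3LYP-D3(BJ)/def2-SVP, in electronic energy, raises the barrier, counted from the reactant at its lowest located minimum, by 1.1 kcal/mol.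

Where does the step lead? The closure has a reaction energy of -37.8 kcal/mol between the minima at the two ends of the path, in electronic energy at B3LYP-D3(BJ)/def2-SVP in the gas phase. The path shows a reaction energy of -45.8 kcal/mol between the minima at the two ends of the path, in electronic energy at ωB97M-V/def2-TZVP//B3LYP-D3(BJ)/def2-SVP in the gas phase.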